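Question: what does "the barrier" of the step `CC[S@@:8](=O)C1CC1.C[C:4](=[O:3])[O:7][OH:9]>>CC[S@@:8](=O)(C1CC1)=[O:9].C[C:4]([OH:3])=[O:7]` mean, and which numbers can be quoted for it?

S8-O9 and H9-O3 form, while O9-H9 and O9-O7 break. O7-C4 rises to a double bond, and C4-O3 drops to a single bond. S8 carries an ethyl group, a cyclopropyl group and an oxygen on both sides of the arrow, and it gains O9. H9 stands on O9 in the peracid and on O3 in the product. The step drawn here, read from left to right, is an oxidation of a sulfoxide to a sulfone by a peracid. The barrier is computed for the neutral sulfoxide and the neutral peracid in the gas phase, so it gives no rate, and this step alone does not show how a sulfoxide compares with its sulfide.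

Three questions are open. How high does the saddle point stand? How does that number move from one kind of energy to the next? And what happens to it when the count starts from another zero?

One convention comes ahead of any energy: unless something else is named, an energy here is an electronic energy at ωB97M-V/def2-TZVP on geometries from B3LYP-D3(BJ)/def2-SVP in the gas phase, and a barrier is counted from the separated molecules. On that footing the calculation gives a 17.8 kcal/mol barrier in electronic energy above the separated molecules at ωB97M-V/def2-TZVP//B3LYP-D3(BJ)/def2-SVP in the gas phase. The ladder of kinds starts here. Its next rung is a 17.9 kcal/mol barrier in electronic energy with zero-point energy above the separated molecules at ωB97M-V/def2-TZVP//B3LYP-D3(BJ)/def2-SVP in the gas phase. Then comes a 17.9 kcal/mol barrier in enthalpy above the separated molecules at ωB97M-V/def2-TZVP//B3LYP-D3(BJ)/def2-SVP in the gas phase.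

The free energy of activation is the Gibbs energy of the saddle point minus the Gibbs energy of the chosen starting state, at a stated temperature and standard state. For this step the saddle point carries a 29.6 kcal/mol barrier in free energy (harmonic, 1 atm) above the separated molecules at ωB97M-V/def2-TZVP//B3LYP-D3(BJ)/def2-SVP in the gas phase. Another treatment of the low modes brings a 30.7 kcal/mol barrier in free energy (low modes after Grimme, 1 atm) above the separated molecules at ωB97M-V/def2-TZVP//B3LYP-D3(BJ)/def2-SVP in the gas phase. A change of standard state brings a 27.7 kcal/mol barrier in free energy (harmonic, 1 M) above the separated molecules at ωB97M-V/def2-TZVP//B3LYP-D3(BJ)/def2-SVP in the gas phase. The last rung is a 28.8 kcal/mol barrier in free energy (low modes after Grimme, 1 M) above the separated molecules at ωB97M-V/def2-TZVP//B3LYP-D3(BJ)/def2-SVP in the gas phase.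

Now the zero moves. The sulfoxide and the peracid can also start as one complex, and the saddle point is then counted from that minimum. The same saddle point now has a 20.9 kcal/mol barrier in electronic energy above the complex of the two partners at ωB97M-V/def2-TZVP//B3LYP-D3(BJ)/def2-SVP in the gas phase. Its count on the free-energy side comes to a 21.7 kcal/mol barrier in free energy (harmonic, 1 M) above the complex of the two partners at ωB97M-V/def2-TZVP//B3LYP-D3(BJ)/def2-SVP in the gas phase.

How far apart do the two zeros lie on the geometry method? Counted from the complex of the two partners the barrier in electronic energy at B3LYP-D3(BJ)/def2-SVP in the gas phase is 5.5 kcal/mol higher than counted from the separated molecules. One caution: in a basis of this size each partner borrows the other's basis functions once the two are close, which lowers the complex and the transition state by a few kcal/mol against the separated molecules (basis-set superposition).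

Where does the step lead? The path has a reaction energy in electronic energy between the minima at the two ends of the path at B3LYP-D3(BJ)/def2-SVP in the gas phase that comes to -64.3 kcal/mol. The calculation finds a reaction energy in electronic energy between the minima at the two ends of the path at ωB97M-V/def2-TZVP//B3LYP-D3(BJ)/def2-SVP in the gas phase that comes to -78.8 kcal/mol.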